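We begin with the groups flanking the moving bond, first in `[cH:1]1ccc2[c:8](sc(c2)CNCCCC(=O)O)[c:2]1-[c:6]1[c:5]2c(ccc[cH:4]2)cc[cH:3]1`, compound P, where a naphthalene ring carbon joins the benzene ring of a benzothiophene, and then in `c12[c:16]([cH:10]nn1C)[c:9](-[c:18]1[c:11]3[CH2:13]CN(C(c4sc(CNCCO)cn4)=O)c3cc[cH:14]1)[cH:17]cc2`, compound Q, where the benzene ring of an indazole joins the benzene ring of an acylated indoline. The origin of both energies and geometries is a neural network potential named OrbMol v2. Of the four atoms beside the axis of compound P, C5 belongs to a fused ring, C3 bears a hydrogen, C8 belongs to a fused ring and C1 bears a hydrogen. Next to the axis of compound Q, C16 belongs to a fused ring, C17 bears a hydrogen, C11 belongs to a fused ring and C14 bears a hydrogen. On the board we see the same pattern twice: each ring offers the axis a fusion carbon on one side and a hydrogen-bearing carbon on the other. The fusion carbons differ, though: the neighbour of C5 carries H4 in a six-membered ring, C8 carries the sulfur of a five-membered ring, the neighbour of C16 carries H10 in a five-membered ring, and C11 joins a saturated carbon bearing H13, also in a five-membered ring. The molecules differ in more than the groups next to the axis. Out on the thiophene ring, compound P carries a methylene, an amine nitrogen and a butanoic acid chain, while the indoline nitrogen of compound Q carries a thiazole amide with an aminoethanol arm. The step, each time, is a biaryl-type turn through the plane. We now follow each turn from outset to finish. Each molecule has one located saddle point here, and more may exist. We start on the board with compound P. At the top C5 of compound P faces C1 and C3 faces C8. The twist about C6-C2 of compound P reads 10° at the top, against about 70° at the outset and about 65° at the finish. Where do the hydrogens meet? On the edge where C5 of compound P faces C1, the closest contact at the top is H4···H1 at 1.66 Å. The measure is gas-phase electronic energy, from the starting minimum. We read off an 18.8 kcal/mol barrier for compound P. One starting conformer of each molecule was followed. End minus start of compound P is 0.0 kcal/mol, too little to call one the lower. The potential was built to copy ωB97M-V/def2-TZVPD. Now we walk through the second drawing the same way. Going through the plane brings C16 of compound Q past C14 and C17 past C11. At the outset the twist of one ring against the other of compound Q is about 55°, at the top 1°, at the finish about 60°. On the edge where C16 of compound Q faces C14, the closest contact at the top is H10···H14 at 1.75 Å. Where C17 of compound Q passes C11, the nearest approach is H17···H13 at 1.89 Å. C9-C18 of compound Q reads 1.50 Å at the top, against 1.48 Å at the outset and 1.49 Å at the finish. The end of compound Q lies at 0.3 kcal/mol against the start, which counts as level. Beside the first number we now write an 8.9 kcal/mol barrier for compound Q. From compound Q to compound P the barrier goes up by 9.9 kcal/mol.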